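`CC(C)[C:1]#[CH:5].C[B:7](Cl)[Cl:3]>>CC(C)/[C:1](=[CH:5]/[B:7](C)Cl)[Cl:3]`

`FC(F)(F)[C:1]#[CH:5].C[B:7](Cl)[Cl:3]>>C[B:7](Cl)/[CH:5]=[C:1](/C(F)(F)F)[Cl:3]`

Each of the two reactions drawn here, read from left to right, is a haloboration of an alkyne, boron and the halogen adding to one side over four centres.

What stays the same in the isopropyl member and the trifluoromethyl member is the boron reagent: a boron atom, B7, carrying one methyl group and two chlorines, one of them labelled Cl3. The alkyne has the same reacting end in each: a terminal carbon, C5, with its hydrogen, joined by a triple bond to C1. The bond changes are shared as well. C5-B7 forms and C1-Cl3 forms, while B7-Cl3 breaks, so Cl3 passes from boron to carbon and the boron ends up on the terminal carbon. C5-C1, a triple bond in the alkyne, is drawn as a double bond in the product. The one group that differs stands on C1: an isopropyl group in the isopropyl member, a trifluoromethyl group in the trifluoromethyl member. C1 is itself a reacting atom, the carbon that takes on Cl3, so the group sits directly on an atom that acquires a new bond. Each product is an alkene. C5 carries its hydrogen and the boron, which keeps its methyl group and its second chlorine. C1 carries Cl3 and the varied group.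

Both media use one set of geometries, optimised in the gas phase; all barriers here are electronic energies from one level, B3LYP-D3(BJ)/def2-SVP; both members' barriers are counted from the separated molecules; no lower barrier is named where the two lie within 1.0 kcal/mol. The barriers in the gas phase are 8.7 kcal/mol for the isopropyl member and 19.7 kcal/mol for the trifluoromethyl member; the gap is 11.0 kcal/mol, and the lower barrier is the isopropyl member's. For the isopropyl member the barrier in a conductor-like polarizable continuum model of toluene is 6.7 kcal/mol, for the trifluoromethyl member it is 19.2 kcal/mol, a gap of 12.5 kcal/mol with the isopropyl member as the lower. The change from the gas phase to the conductor-like model of toluene moves the isopropyl member's barrier by -2.0 kcal/mol and the trifluoromethyl member's by -0.5 kcal/mol; the gap between the two, counted as the trifluoromethyl member's barrier less the isopropyl member's, changes from +11.0 kcal/mol to +12.5 kcal/mol, by 1.5 kcal/mol. Over 50 counted pairs, made of 59 reactions of this class, the same change of medium moves a barrier by 1.9 kcal/mol in the median and a pair's gap by 0.2 kcal/mol, sizes without sign; eight of ten gaps move by 1.0 kcal/mol or less; of the 34 pairs whose gap is called in the gas phase, the order in the conductor-like model of toluene is the same in 32, the reverse in none and too close to call in 2; this pair is one of those counted. With a further pair of the class in view, what the gap is in the gas phase serves as the estimate in the conductor-like model of toluene, and eight of ten stay within 1.0 kcal/mol of that; a barrier by itself moves by 1.9 kcal/mol in the median, at least twice as far as a gap (0.2 kcal/mol); these numbers leave aside how near the continuum model comes to the truth. With 1.5 kcal/mol, the move of this pair's gap lies beyond the allowance of 1.0 kcal/mol; and the order stands: the lower barrier is the isopropyl member's in the gas phase and in the conductor-like model of toluene.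

How often such an estimate holds was counted on some computed cases of the class; for further cases it may hold less often.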